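Bonds to sort out in `CC(=O)c1ccc([N@@+:5](C)([CH2:8][C:9]#[CH:3])[O-:2])cc1>>CC(=O)c1ccc([N:5](C)[O:2][CH:3]=[C:9]=[CH2:8])cc1`: C3-O2 forms and C8-N5 breaks. As drawn, from left to right, this step is a [2,3] shift of propargylamine N-oxides to O-allenyl hydroxylamines. Reading the left side: N5 carries a formal plus charge and four groups, namely O2 with its formal minus charge, a methyl group, the aryl ring with an acetyl group para to it, and the methylene carbon C8. C8 sits on C9, and C9 is triply bonded to the terminal carbon C3. On the right, N5 is neutral and holds O2, the methyl group and the aryl ring, and O2 now sits on C3. Along the chain, C9-C8 rises to a double bond, and C3-C9, drawn triple on the left, is drawn double on the right, so C3, C9 and C8 make up the allene unit.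

Open questions: how long are the two reacting bonds at the saddle point? Which one has moved further? What happens to the charge on O2 and on C8? How high is the climb, and where does the step end?

Geometry comes up now. On the breaking side, the path starts with C8-N5 at 1.54 Å at the reactant end of the path. The saddle point has C3-O2 at 2.68 Å and C8-N5 at 2.05 Å at the transition state. The other terminus shows C3-O2 at 1.39 Å at the product end of the path. The motion across the saddle point comes with a single imaginary frequency of 98i cm-1, and of the stretching of the two forming and breaking bonds in the imaginary mode, C3-O2 makes up 78%.

A convention for the progress figures: the bond orders are of Wiberg's kind, in the IAO basis and the charges are IAO charges, at B3LYP-D3(BJ)/def2-SVP. C8-N5 stands at 51% of its change in bond order at the transition state, and C3-O2 stands at 11% of its change in bond order. C8-N5 is further along than C3-O2 at the transition state. The two forming and breaking bonds have made 31% of their change in bond order on average at the transition state, with a synchronicity of 0.35 at the transition state. The transition state is early. Along the chain, the saddle point has a bond order of 1.28 for C9-C8 at the transition state and a bond order of 2.66 for C3-C9.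

Charges next, each beside its reactant value. O2 goes from -0.69 e on O2 at the reactant end of the path to -0.50 e on O2 at the transition state. C8 goes from -0.16 e on C8 at the reactant end of the path to -0.28 e on C8 at the transition state.

Now the height. Unless something else is named, barriers are counted from the reactant at its lowest located minimum and given in electronic energy, in the gas phase, at B3LYP-D3(BJ)/def2-TZVP//B3LYP-D3(BJ)/def2-SVP. The climb comes out as a barrier of 13.4 kcal/mol above the reactant at its lowest located minimum, in electronic energy at B3LYP-D3(BJ)/def2-TZVP//B3LYP-D3(BJ)/def2-SVP in the gas phase. The step closes with a reaction energy of -22.7 kcal/mol between the reactant and the product, each at its lowest located minimum, in electronic energy at B3LYP-D3(BJ)/def2-TZVP//B3LYP-D3(BJ)/def2-SVP in the gas phase. On the same geometries the more reliable ωB97M-V/def2-TZVP gives this step a barrier of 22.0 kcal/mol and a reaction energy of -19.6 kcal/mol.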